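Two molecules enter this case, the diazo compound `c1ccc([CH:7]=[N+:1]=[N-:3])cc1` and the alkyne `COC(=O)OC[C:5]#[CH:4]`, and they can join in two ways. In both, the two ends of the diazo unit, C7 and N3, bond to the two carbons of the triple bond, and a five-membered ring results that holds C7, N1, N3, C4 and C5. What differs is the pairing. C7 carries the phenyl group and a hydrogen. C5 is the internal alkyne carbon, and it carries the methylene group of the methyl carbonate side chain, while C4 is the terminal alkyne carbon with its hydrogen.

In the substituted carbon at carbon path, C7 bonds to C5 and N3 bonds to C4: `c1ccc([CH:7]=[N+:1]=[N-:3])cc1.COC(=O)OC[C:5]#[CH:4]>>COC(=O)OC[C:5]1=[CH:4][N:3]=[N:1][C@H:7]1c1ccccc1`. In the substituted carbon at nitrogen path the pairing is crossed, with C7 bonding to C4 and N3 bonding to C5: `c1ccc([CH:7]=[N+:1]=[N-:3])cc1.COC(=O)OC[C:5]#[CH:4]>>COC(=O)OC[C:5]1=[CH:4][C@@H:7](c2ccccc2)[N:1]=[N:3]1`. The two names record which end of the diazo unit receives the substituted carbon. Two bonds form in each path, and the two products are constitutional isomers. Both drawn rings contain a carbon-carbon double bond between C4 and C5 and a nitrogen-nitrogen double bond between N1 and N3, with C7 as the one saturated ring carbon. In the ring from the first pairing, C5 is bonded to C7 and C4 to N3. In the ring from the crossed pairing, C5 is bonded to N3 and C4 to C7. In both, C7-N1 drops to a single bond.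

Three questions are open. How high is the barrier of each pairing, and how do the two compare? How do the two reactions compare as wholes, from the separated molecules to the ring? And what distinguishes the two transition states from each other?

Each path runs through a transition state in which the reacting atoms form a ring of five atoms. For all that concerns the progress of bonds and the distribution of charge, bond orders are Wiberg bond orders in the IAO basis and charges are IAO charges, at B3LYP-D3(BJ)/def2-SVP. As to the position of these saddle points on their paths, the transition state is early in both paths.

Now the energies. Energies are given in electronic energy at ωB97M-V/def2-TZVP//B3LYP-D3(BJ)/def2-SVP in the gas phase and a barrier is counted from the separated molecules, unless something else is named. Set side by side, the barrier in electronic energy above the separated molecules at ωB97M-V/def2-TZVP//B3LYP-D3(BJ)/def2-SVP in the gas phase on the substituted carbon at carbon path, 14.3 kcal/mol, and that on the substituted carbon at nitrogen path, 13.4 kcal/mol, are about the same. Expressed as a gap, the barrier in electronic energy above the separated molecules at ωB97M-V/def2-TZVP//B3LYP-D3(BJ)/def2-SVP in the gas phase of the substituted carbon at nitrogen path and that of the substituted carbon at carbon path lie 0.9 kcal/mol apart, which counts as about the same. On the question of a verdict, the substituted carbon at nitrogen path and the substituted carbon at carbon path lie too close to name a winner.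

The ring products come next, and for the reactions as wholes, the reaction energy in electronic energy between the separate, relaxed molecules of the two sides at ωB97M-V/def2-TZVP//B3LYP-D3(BJ)/def2-SVP in the gas phase on the substituted carbon at nitrogen path, -55.8 kcal/mol, is higher than that on the substituted carbon at carbon path, -56.9 kcal/mol.

That leaves the transition states themselves. One comparison covers what the two structures share: the two paths are about the same in the mean share of their change in bond order that the two forming bonds have made, the charge on C7 and the charge on N3, all at the transition state. How evenly, then, do the two forming bonds of each path share the change? In the calculation, the synchronicity at the transition state of the substituted carbon at nitrogen path, 0.83, is smaller than that at the transition state of the substituted carbon at carbon path, 0.93.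

The alkyne carbons are the atoms whose partners are exchanged between the paths, and their charges can be read in turn. The calculation assigns -0.07 e on C5 at the transition state of the substituted carbon at carbon path and -0.23 e on C4. For the crossed pairing it assigns -0.07 e on C5 at the transition state of the substituted carbon at nitrogen path and -0.23 e on C4.

A second pair of barriers stands beside the first, and the reader can set the two pairs against each other: the barrier in electronic energy above the separated molecules at B3LYP-D3(BJ)/def2-SVP in the gas phase on the substituted carbon at carbon path, 9.7 kcal/mol, and that on the substituted carbon at nitrogen path, 10.2 kcal/mol, are about the same.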